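`C[OH:1].[H]/N=C\[N:8]=[CH2:6]`

On seeing the structures the forecaster thought of one four-centered addition: O1 would bond to N8 while H1 would pass across to C6. The forecaster reasoned that this pairing would put oxygen and hydrogen on the wrong ends of the carbon-nitrogen double bond. It expected the ring of four atoms to add to the cost. The forecaster argued that carbon would be a poor acceptor for a proton and that the new nitrogen-oxygen bond would be weak. The forecaster concluded that the transition state should come late in the step. At that point O1-H1 should be stretched well beyond a normal length, and C6-H1 should still be somewhat long. It judged the whole step to be costly and guessed a figure for the barrier and for each of those two distances.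

Now to the molecules on the bench. Partner A is `C[OH:1]`, which bears O1 and H1, and partner B is `[H]/N=C\[N:8]=[CH2:6]`, which bears C6 and N8. In partner A, O1 carries H1 and a methyl group; in partner B, N8 stands between C6, its methylene end, and the carbon of the other carbon-nitrogen double bond. C6-H1 and N8-O1 are the new bonds, O1-H1 breaks, and C6-N8 drops to a single bond. In the product, N8 carries O1 and C6 has become a methyl group.

Looking at the frontier orbitals of the two molecules, the gap from the HOMO of partner A to the LUMO of partner B at B3LYP-D3(BJ)/def2-SVP, 5.9 eV, is smaller than the gap from the HOMO of partner B to the LUMO of partner A at B3LYP-D3(BJ)/def2-SVP, 8.5 eV. For the route itself, the path has a single stage.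

Next comes the hydrogen in transit. The optimised structures have O1-H1 at 0.97 Å at the reactant end of the path and O1-H1 at 1.39 Å at the transition state. The forecast of 1.30 Å for O1-H1 came out 0.09 Å too short, which counts as a hit. On the carbon side, the saddle point has C6-H1 at 1.30 Å. The forecast of 1.40 Å for C6-H1 came out 0.10 Å too long, which counts as a hit. The same bond ends up with C6-H1 at 1.11 Å at the product end of the path. The link to nitrogen comes next, with N8-O1 at 1.98 Å at the transition state and N8-O1 at 1.40 Å at the product end of the path.

Distances alone leave open how far each bond has come, and for that a definition is needed: by bond order is meant the Wiberg bond order in the IAO basis, by charge the IAO charge, at B3LYP-D3(BJ)/def2-SVP. The two new bonds appear as C6-H1 with a bond order of 0.51 at the transition state and N8-O1 with a bond order of 0.52. The other two appear as O1-H1 with a bond order of 0.34 and C6-N8 with a bond order of 1.29. C6-H1 and N8-O1 are about equally far along at the transition state. O1-H1 stands at 61% of its change in bond order at the transition state. The three forming and breaking bonds have made 56% of their change in bond order on average. As to where the peak stands along the step, the blind forecast that the transition state would be late does not hold: the saddle point is central.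

Between the two molecules, partner A has given up 0.04 e of charge at the transition state, and partner B has taken up 0.04 e of charge at the transition state. Atom by atom, the carbon shows C6 with a charge of -0.09 e at the reactant end of the path and C6 with a charge of -0.32 e at the transition state. The nitrogen shows N8 with a charge of -0.25 e at the reactant end of the path and N8 with a charge of -0.08 e at the transition state.

That leaves what a chemist asks about in the end, the cost of the step. Energies are given in electronic energy at ωB97M-V/def2-TZVP//B3LYP-D3(BJ)/def2-SVP in the gas phase, unless something else is named, and a barrier is counted from the complex of the two partners. Between its two ends the calculation has a reaction energy of 12.6 kcal/mol in electronic energy between the minima at the two ends of the path at ωB97M-V/def2-TZVP//B3LYP-D3(BJ)/def2-SVP in the gas phase. The climb comes out as a 79.1 kcal/mol barrier in electronic energy above the complex of the two partners at ωB97M-V/def2-TZVP//B3LYP-D3(BJ)/def2-SVP in the gas phase. The blind forecast of 45.0 kcal/mol for the barrier in electronic energy above the complex of the two partners at ωB97M-V/def2-TZVP//B3LYP-D3(BJ)/def2-SVP in the gas phase came out 34.1 kcal/mol too low.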